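Given the reaction `CN(C)C(=O)[CH:6]=[N+:8]=[N-:3].C[C:2]#[C:1]Br>>CN(C)C(=O)[C@H:6]1[N:8]=[N:3][C:1](Br)=[C:2]1C`, which bonds form, which bonds change their order, and how high is the barrier at the saddle point that joins the two partners?

On the diazo side, C6 carries one hydrogen and the dimethylamide group, whose carbonyl carbon is bonded directly to C6. C6 is doubly bonded to N8, the central nitrogen, which bears a formal plus charge, and N8 is doubly bonded to the terminal N3, which bears a formal minus charge. On the other partner, C2 carries a methyl group and C1 carries a bromine atom, and a triple bond joins the two carbons. The chain C6, N8, N3 has two ends, C6 and N3, and the triple bond has two ends, C2 and C1. Two pairings of these ends are possible as drawn. The product takes one of them: C6 is joined to the methyl-bearing C2, and N3 is joined to the bromine-bearing C1. C6-C2 forms and N3-C1 forms in the same step. C6-N8 drops to a single bond, and C2-C1 drops to a double bond. N8-N3 is drawn as a double bond on both sides of the arrow.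

The product is a ring of five atoms, C6, N8, N3, C1 and C2, with no formal charge left on N8 or N3. The methyl group stays on C2, the bromine atom on C1, and the dimethylamide group and the hydrogen on C6. C6 now has four different neighbours and is a stereocentre, drawn with one configuration. At the saddle point the reacting atoms form a ring of five atoms. What remains is the height of this step.

No structure was relaxed in a solvent: each number there rests on single points at the gas-phase geometries and is set against the gas phase; energies are electronic, at B3LYP-D3(BJ)/def2-SVP, the barrier counted from the complex of the two partners; 0.5 kcal/mol or less counts as about the same. The calculation gives this ring closure a barrier of 24.3 kcal/mol in the gas phase. The conductor-like model leaves the barrier unchanged to the tenth of a kcal/mol in acetonitrile and leaves it unchanged to the tenth of a kcal/mol in toluene: both count as about the same as in the gas phase. SMD lowers the barrier by 0.8 kcal/mol in acetonitrile and lowers it by 0.7 kcal/mol in toluene. Between the conductor-like model and SMD the barrier differs most for acetonitrile: by 0.8 kcal/mol, SMD's being the lower. Charges are IAO charges. The labelled atoms are the diazo carbon C6, the nitrogens N8 and N3, and the alkyne carbons C2 and C1; at them C6-C2 and N3-C1 form, C6-N8 drops to a single bond, C2-C1 drops to a double bond, and N8-N3 is drawn double on both sides. Signs aside, the labelled atoms bear 0.23 e less charge at the transition state than at the reactant end of the path. Of every 100 steps computed alike whose labelled atoms bear over 0.10 e less charge, signs aside, at the transition state, acetonitrile in the conductor-like model lowers the barrier in 31, leaves it about the same in 35 and raises it in 34: this step is one of the 35 with about the same barrier; in SMD acetonitrile lowers this step's barrier.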